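I start from the bonds that have to be made and broken, and I write the step out: `CC(C)[N+:1](=[CH2:3])[C-:5](C#N)[C:8](C(F)(F)F)=[O:9]>>CC(C)[N:1]1[CH2:3][O:9][C:8](C(F)(F)F)=[C:5]1C#N`. C3-O9 forms. No bond breaks as drawn. N1-C3 drops to a single bond. C8-O9 drops to a single bond. C5-C8 rises to a double bond.

Now the atoms. N1 carries the isopropyl group and a formal positive charge. C3 is a methylene end, doubly bonded to N1. C5 carries the cyano group and a formal negative charge. C8 carries the trifluoromethyl group and is doubly bonded to O9. I walk the chain: C3, N1, C5, C8, O9. Its two ends are C3 and O9, and those two ends meet. The product has lost both formal charges. It carries a five-membered ring.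

As drawn, from left to right, this step is a ring closure of an acyl azomethine ylide to a 4-oxazoline.

That settles the structures. Four questions remain. How high is the saddle point? From which starting point do I count it? How far does the number move when the level changes? Where does the step end in energy?

I fix the convention now. The setting, unless another is named: electronic energy, ωB97M-V/def2-TZVP//B3LYP-D3(BJ)/def2-SVP, the gas phase, with a barrier measured from the reactant at its lowest located minimum.

The climb to the saddle point comes out as a 7.5 kcal/mol barrier above the reactant at its lowest located minimum, in electronic energy at ωB97M-V/def2-TZVP//B3LYP-D3(BJ)/def2-SVP in the gas phase.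

Next, the starting point. This is one molecule, so there are no two partners to pull apart. The same saddle point also carries a 6.3 kcal/mol barrier above the minimum at the reactant end of the path, in electronic energy at ωB97M-V/def2-TZVP//B3LYP-D3(BJ)/def2-SVP in the gas phase.

Now I hold the structures still and change the level. Keeping the structures of the saddle point and of the minima on both sides as B3LYP-D3(BJ)/def2-SVP gave them, the barrier in electronic energy above the reactant at its lowest located minimum in the gas phase is 9.1 kcal/mol at B3LYP-D3(BJ)/def2-SVP, 9.6 kcal/mol at B3LYP-D3(BJ)/def2-TZVP, 8.1 kcal/mol at PBE0-D3(BJ)/def2-TZVP, 8.5 kcal/mol at ωB97X-D/6-311+G(d,p) and 7.5 kcal/mol at ωB97M-V/def2-TZVP.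

Each level then goes up against the one that made the geometries. I take them one at a time. For the triple-zeta partner of the geometry's own functional, set against B3LYP-D3(BJ)/def2-SVP, B3LYP-D3(BJ)/def2-TZVP//B3LYP-D3(BJ)/def2-SVP moves the barrier, counted from the reactant at its lowest located minimum, by 0.5 kcal/mol: the two values count as about the same; both barriers are in electronic energy in the gas phase. Next in line, set against B3LYP-D3(BJ)/def2-SVP, PBE0-D3(BJ)/def2-TZVP//B3LYP-D3(BJ)/def2-SVP moves the barrier, counted from the reactant at its lowest located minimum, by 1.0 kcal/mol: the two values count as about the same; both barriers are in electronic energy in the gas phase. And for the remaining comparison, set against B3LYP-D3(BJ)/def2-SVP, ωB97X-D/6-311+G(d,p)//B3LYP-D3(BJ)/def2-SVP moves the barrier, counted from the reactant at its lowest located minimum, by 0.6 kcal/mol: the two values count as about the same; both barriers are in electronic energy in the gas phase.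

Where does the step lead? The ring closure shows a reaction energy that comes to -2.3 kcal/mol between the minima at the two ends of the path, in electronic energy at B3LYP-D3(BJ)/def2-SVP in the gas phase. The step also shows a reaction energy that comes to -8.1 kcal/mol between the minima at the two ends of the path, in electronic energy at ωB97M-V/def2-TZVP//B3LYP-D3(BJ)/def2-SVP in the gas phase.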